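`CC(=O)N[c:5]1o[cH:8][cH:1][cH:2]1.C1COC([CH:3]=[O:9])O1`

One group separates the two reactions: the substituent on C5 of the five-membered ring is acetamido in `CC(=O)Nc1ccco1` and methoxy in `COc1ccco1`. Everything else is common to both, including the partner `C1COC([CH:3]=[O:9])O1`, whose carbon C3 carries the doubly bonded oxygen O9. The labelled step for the acetamido member is `CC(=O)N[c:5]1o[cH:8][cH:1][cH:2]1.C1COC([CH:3]=[O:9])O1>>CC(=O)N[C@:5]12O[C@H:8]([CH:1]=[CH:2]1)[C@@H:3](C1OCCO1)[O:9]2`. Two bonds form in it: C8-C3 joins the carbonyl carbon to the ring carbon C8, and C5-O9 joins the carbonyl oxygen to C5. C3-O9 drops to a single bond, and C1-C2 rises to a double bond. The product is bicyclic, with C5 and C8 as its bridgehead atoms and the ring oxygen as one of the bridges between them. The varied group sits directly on C5, an atom that gains a bond; C8, the atom that gains the other new bond, is reached from C5 through the ring oxygen. What happens to the barrier when one group replaces the other? At which of the two forming bonds do the transition states differ, and where does each step end?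

Unless the sentence names something else, read every energy as electronic energy at ωB97M-V/def2-TZVP on geometries from B3LYP-D3(BJ)/def2-SVP in the gas phase and every barrier as measured from the separated molecules. The members are compared by their exo transition states, and the endo ones are left out. In the calculation, going from the methoxy member to the acetamido member raises the barrier in electronic energy above the separated molecules at ωB97M-V/def2-TZVP//B3LYP-D3(BJ)/def2-SVP in the gas phase by 2.4 kcal/mol, from 11.0 kcal/mol to 13.4 kcal/mol.

The two transition states are now taken bond by bond; here by bond order is meant the Wiberg bond order in the IAO basis, at B3LYP-D3(BJ)/def2-SVP. The group stands on C5. The bond to ask about next is C5-O9: how far apart are its two atoms at each saddle point? The optimised structures have C8-C3 at 1.76 Å and C5-O9 at 2.18 Å at the transition state of the acetamido member, against C8-C3 at 1.83 Å and C5-O9 at 2.17 Å at the transition state of the methoxy member. The two members are about the same in the C5-O9 distance, the mean share of their change in bond order that the two forming bonds have made and the synchronicity, all at the transition state. Next comes C8-C3, the bond at the ring carbon on the other side of the ring oxygen. C8-C3 at the transition state of the acetamido member, 1.76 Å, is shorter than that bond at the transition state of the methoxy member, 1.83 Å. Which of the two new bonds has come further in each structure? At the transition state of the acetamido member, C8-C3 is further along than C5-O9, and at the transition state of the methoxy member, C8-C3 is further along than C5-O9. Along the path, the transition state is central in both members.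

Where the two reactions end is the next question. The reaction energy in electronic energy between the separate, relaxed molecules of the two sides at ωB97M-V/def2-TZVP//B3LYP-D3(BJ)/def2-SVP in the gas phase for the methoxy member, -10.4 kcal/mol, is lower than that for the acetamido member, -7.4 kcal/mol. The barriers can also be read at the level of the geometries. The barrier in electronic energy above the separated molecules at B3LYP-D3(BJ)/def2-SVP in the gas phase for the acetamido member, 9.8 kcal/mol, is higher than that for the methoxy member, 7.9 kcal/mol. And the C8-C3 distance at the transition state, does it go along with the barrier in this pair?

In this pair the lower barrier in electronic energy above the separated molecules at ωB97M-V/def2-TZVP//B3LYP-D3(BJ)/def2-SVP in the gas phase goes with the longer C8-C3 distance at the transition state.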